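I start with what is drawn. The 3-chlorophenyl member is `Clc1cccc(/[CH:1]=[CH:2]\[CH2:6][O:3][C:8]#[N:4])c1>>Clc1cccc([C@H:1]([N:4]=[C:8]=[O:3])[CH:2]=[CH2:6])c1`. The isopropoxy member is `CC(C)O/[CH:1]=[CH:2]\[CH2:6][O:3][C:8]#[N:4]>>CC(C)O[C@@H:1]([CH:2]=[CH2:6])[N:4]=[C:8]=[O:3]`. Both carry the same cyanate end: O3 is bonded to C8, and C8 is bonded to N4. O3 sits on C6, a methylene carbon. C6 is joined to C2, and C2 is double-bonded to C1. On C1 I read the one difference: a 3-chlorophenyl ring in one reactant, an isopropoxy group in the other. Now the bonds. N4-C1 forms. O3-C6 breaks. C6-C2 rises to a double bond. C2-C1 drops to a single bond. O3-C8 rises to a double bond, and N4-C8 drops from a triple to a double bond. C1 gains a bond, and the change sits right on it.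

Now what one would expect from these structures. The forecaster reasoned that the carbon-oxygen cleavage would run ahead of the nitrogen-carbon closure. That imbalance would put partial positive charge on the allyl fragment. The forecaster expected any group on C1 that could feed electron density into that centre to stabilize the transition state. It argued that the isopropoxy oxygen would be a strong lone-pair donor right at the charge-bearing carbon. It judged the 3-chlorophenyl ring a weaker donor, and it expected that ring to give some of the same stabilization. The forecaster expected the isopropoxy member to have the lower barrier, and it also guessed the size of the gap.

Unless the sentence names something else, read every energy as electronic energy at ωB97M-V/def2-TZVP on geometries from B3LYP-D3(BJ)/def2-SVP in the gas phase and every barrier as measured from the reactant at its lowest located minimum. The blind forecast that the isopropoxy member would have the lower barrier holds: the barrier in electronic energy above the reactant at its lowest located minimum at ωB97M-V/def2-TZVP//B3LYP-D3(BJ)/def2-SVP in the gas phase for the isopropoxy member, 13.1 kcal/mol, is lower than that for the 3-chlorophenyl member, 19.5 kcal/mol. The size of the gap: the blind forecast of 4.0 kcal/mol for the gap by which the isopropoxy member would lie below the other, both barriers taken in electronic energy above the reactant at its lowest located minimum at ωB97M-V/def2-TZVP//B3LYP-D3(BJ)/def2-SVP in the gas phase, came out 2.4 kcal/mol too small. From one member to the other, the barrier in electronic energy above the reactant at its lowest located minimum at ωB97M-V/def2-TZVP//B3LYP-D3(BJ)/def2-SVP in the gas phase of the 3-chlorophenyl member lies 6.4 kcal/mol above that of the isopropoxy member.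

Now I go to each saddle point. C1 carries the change. I take N4-C1. N4-C1 at the transition state of the isopropoxy member, 2.71 Å, is longer than that bond at the transition state of the 3-chlorophenyl member, 2.54 Å. How far has that bond come? The bond orders are of Wiberg's kind, in the IAO basis, at B3LYP-D3(BJ)/def2-SVP. N4-C1 has made 9% of its change in bond order at the transition state of the isopropoxy member, and N4-C1 has made 14% of its change in bond order at the transition state of the 3-chlorophenyl member.

Now O3-C6. The two members are about the same in the O3-C6 distance and the share of its change in bond order that O3-C6 has made, all at the transition state. Within each member I set the two bonds side by side. At the transition state of the isopropoxy member, N4-C1 is less advanced than O3-C6, and at the transition state of the 3-chlorophenyl member, N4-C1 is less advanced than O3-C6. The transition state is early in both members.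

I turn to a second pair of barriers, on the method that built the geometries. The barrier in electronic energy above the reactant at its lowest located minimum at B3LYP-D3(BJ)/def2-SVP in the gas phase for the 3-chlorophenyl member, 14.8 kcal/mol, is higher than that for the isopropoxy member, 9.3 kcal/mol.

Where does the step end? The reaction energy in electronic energy between the reactant and the product, each at its lowest located minimum at ωB97M-V/def2-TZVP//B3LYP-D3(BJ)/def2-SVP in the gas phase for the isopropoxy member, -23.0 kcal/mol, is higher than that for the 3-chlorophenyl member, -25.1 kcal/mol.

Does the N4-C1 distance at the transition state go along with the barrier?

In this pair the lower barrier in electronic energy above the reactant at its lowest located minimum at ωB97M-V/def2-TZVP//B3LYP-D3(BJ)/def2-SVP in the gas phase goes with the longer N4-C1 distance at the transition state.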